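`[BH3-:7][NH3+:6].FC(F)[C:3](c1ccc(Br)cc1)=[O:4]>>[BH2:7][NH2:6].FC(F)[C@@H:3](c1ccc(Br)cc1)[OH:4]`

`[BH3-:7][NH3+:6].FC(F)[C:3](c1ccccc1Cl)=[O:4]>>[BH2:7][NH2:6].FC(F)[C@H:3](c1ccccc1Cl)[OH:4]`

The pair shown is made of two reactions of a single class: each time, from left to right as drawn, a transfer of two hydrogens from an amine borane to a carbonyl group.

The single change between the two reactions is the aryl group on C3: a para-bromo ring in the 4-bromophenyl member, an ortho-chloro ring in the 2-chlorophenyl member. On the left-hand side of each reaction stand two molecules: the amine borane, with B7 joined to N6, and a ketone whose carbonyl carbon C3 carries that ring and a difluoromethyl group, with O4 as the carbonyl oxygen. On the right-hand side stand two other molecules: a neutral compound of B7 and N6 with two hydrogens on each of these atoms, and an alcohol built on C3. The right-hand side has two bonds that the left-hand side lacks, H6-O4 and H7-C3. Two bonds are gone, H6-N6 and B7-H7. C3-O4 drops to a single bond. The formal charges on B7 and N6 are gone as well. The ring is bonded directly to C3, an atom whose bonds change. The chlorine stands on the ring carbon next to the one bonded to C3, and the bromine stands on the ring carbon opposite that one. Each halogen has this place on the left-hand side and on the right-hand side alike.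

Only the kind of energy changes; level and medium stay B3LYP-D3(BJ)/def2-SVP and the gas phase; lower means more negative or less positive, and a lower member is named only where the two differ by more than 1.0 kcal/mol; either member's reaction energy is a difference between the separate, relaxed molecules of the two sides: right-hand side less left-hand side; the structures of reactants and products were optimised once, at B3LYP-D3(BJ)/def2-SVP, and their harmonic frequencies come from that level too; the conditions behind a free energy are an ideal gas at 1 atm for each molecule, and 298.15 K.

In electronic energy the reaction energy of the 4-bromophenyl member is -22.4 kcal/mol and that of the 2-chlorophenyl member -27.6 kcal/mol; the 2-chlorophenyl member's reaction energy is the lower of the two, by 5.2 kcal/mol.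

In free energy, -20.9 kcal/mol is computed as the reaction energy of the 4-bromophenyl member, -25.8 kcal/mol as that of the 2-chlorophenyl member; the two differ by 4.9 kcal/mol, with the 2-chlorophenyl member the lower.

The difference, the 2-chlorophenyl member's reaction energy less the 4-bromophenyl member's, is itself a reaction energy: that of a formal exchange, the 2-chlorophenyl member's reaction run forwards and the 4-bromophenyl member's run backwards.

The step from electronic energy to free energy changes the reaction energy of the 4-bromophenyl member by +1.5 kcal/mol and that of the 2-chlorophenyl member by +1.8 kcal/mol; with its sign, the difference is -5.2 kcal/mol before and -4.9 kcal/mol after the change, 0.3 kcal/mol apart.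

Within the class (275 counted pairs from 255 reactions), the median shift of a reaction energy is 2.0 kcal/mol in size, the median change of a difference 0.4 kcal/mol; eight in ten differences change by 0.8 kcal/mol or less; a lower member is named in electronic energy in 200 pairs; in free energy that member stays lower in 186, gives way in none, and the call is too close in 14; this pair is one of the pairs counted for the class.

Given a further pair from this class, no correction is applied: the difference in electronic energy is taken over in free energy, and eight times out of ten that misses by 0.8 kcal/mol or less; the ranking is kept in 186 of 200 ranked pairs; a difference changes by 0.4 kcal/mol in the median, a reaction energy on its own shifts by 2.0 kcal/mol: at least twice as much; the counts compare one setting with the other and give no verdict on the harmonic treatment.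

This pair: a change of 0.3 kcal/mol in the difference, within the 0.8 kcal/mol that covers eight pairs in ten; the 2-chlorophenyl member stays the lower member, in electronic energy and in free energy.

How often such an estimate holds was counted on some computed cases of the class; for further cases it may hold less often.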